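Reaction as drawn, for later me: `O=C(c1ccco1)[CH:10]=[CH2:5].FC(F)(F)[C:2](=[O:9])[O:6][OH:4]>>O=C(c1ccco1)[C@H:10]1[CH2:5][O:4]1.FC(F)(F)[C:2]([OH:9])=[O:6]`. On the left, C10 carries a hydrogen and a ketone carbonyl whose carbon is bonded to a furan ring, and C5 is a methylene end with two hydrogens. In the peracid, C2 carries the trifluoromethyl group, with O9 as its carbonyl oxygen and O6 as the start of the chain O6, O4, H4. As drawn, from left to right, this step is an epoxidation of an alkene by a peracid (the Prilezhaev reaction).

The left side holds two molecules: `[CH2:5]=[CH:10]C(=O)c1ccco1`, a furyl vinyl ketone, and `[O:9]=[C:2]([O:6][OH:4])C(F)(F)F`, trifluoroperacetic acid. The right side holds two as well: `O=C(c1ccco1)[C@H:10]1[CH2:5][O:4]1`, an epoxy ketone, and `[O:6]=[C:2]([OH:9])C(F)(F)F`, trifluoroacetic acid. The epoxy ketone has a three-membered ring of two carbons and one oxygen. Its ring atoms are C5, C10 and O4: C5-O4 forms, C10-O4 forms, and C5-C10 drops to a single bond. O4 passes from O6 to the two alkene carbons, and O4-O6 breaks. H4 passes from O4 to O9: O4-H4 breaks and H4-O9 forms. On the acid side, C2-O9 drops to a single bond and O6-C2 rises to a double bond, which leaves O6 as the carbonyl oxygen of the acid and O9 as its hydroxyl oxygen. C10 now bears O4, C5, a hydrogen and the ketone carbonyl, and is drawn with one defined configuration. C5 bears O4, C10 and two hydrogens.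

The comparison is of electronic energies in the gas phase; by reaction energy is meant the difference between the separate, relaxed molecules of the two sides; both levels are run on one set of geometries, from B3LYP-D3(BJ)/def2-SVP. At M06-2X/def2-TZVP this step's reaction energy is -53.8 kcal/mol; at ωB97M-V/def2-TZVP it is -49.8 kcal/mol; that is a shift of +4.0 kcal/mol. Over 503 counted steps of this class, the shift has its median at +3.1 kcal/mol; +2.5 kcal/mol to +3.8 kcal/mol holds eight of ten; among those counted, this step lies over that span. For a further step in this class, its reaction energy at M06-2X/def2-TZVP plus 3.1 kcal/mol stands for the one at ωB97M-V/def2-TZVP, with a margin of 0.7 kcal/mol, as far as that span reaches from the median; the margin is on the shift between the two levels alone, not on how accurate either level is. For this step the rule yields -53.8 kcal/mol plus 3.1 kcal/mol, that is -50.7 kcal/mol; the calculation at ωB97M-V/def2-TZVP has -49.8 kcal/mol, 0.9 kcal/mol away, outside the margin.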